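`C[C:6](C)=[N+:8]=[N-:1].CC(=O)N(C)C[C:2]#[CH:9]`

At the saddle point the reacting atoms form a ring of five atoms: C6, N8, N1, C2 and C9. The labelled reaction places them: `C[C:6](C)=[N+:8]=[N-:1].CC(=O)N(C)C[C:2]#[CH:9]>>CC(=O)N(C)C[C:2]1=[CH:9][C:6](C)(C)[N:8]=[N:1]1`.

As drawn, from left to right, this step is a 1,3-dipolar cycloaddition of a diazo compound to an alkyne.

Which bonds must change? C6 carries two methyl groups and is bonded to N8, and N8 is bonded to the end nitrogen N1. C2 and C9 are the two alkyne carbons: C9 bears a hydrogen, and C2 bears the methylene group that leads to the amide nitrogen. Two bonds form, C6-C9 and N1-C2, while C6-N8 drops to a single bond and C2-C9 drops from a triple to a double bond.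

Where do the structures come from? The saddle point and the minima on both sides were optimised at B3LYP-D3(BJ)/def2-SVP in the gas phase, and every other level here is a single point on those geometries.

How high is the barrier at the geometry's own level, and what does the whole step release? What follows is electronic energy at B3LYP-D3(BJ)/def2-SVP in the gas phase, with each barrier counted from the separated molecules, wherever nothing else is named. The calculation gives a 7.0 kcal/mol barrier in electronic energy above the separated molecules at B3LYP-D3(BJ)/def2-SVP in the gas phase. The step as a whole has a reaction energy of -59.4 kcal/mol in electronic energy between the separate, relaxed molecules of the two sides at B3LYP-D3(BJ)/def2-SVP in the gas phase.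

What does B3LYP/6-31G(d) give on those geometries? The two molecules face a 12.3 kcal/mol barrier in electronic energy above the separated molecules at B3LYP/6-31G(d)//B3LYP-D3(BJ)/def2-SVP in the gas phase. For the whole step there is a reaction energy of -55.7 kcal/mol in electronic energy between the separate, relaxed molecules of the two sides at B3LYP/6-31G(d)//B3LYP-D3(BJ)/def2-SVP in the gas phase. From B3LYP-D3(BJ)/def2-SVP to B3LYP/6-31G(d)//B3LYP-D3(BJ)/def2-SVP the barrier, counted from the separated molecules, rises by 5.3 kcal/mol; both barriers are in electronic energy in the gas phase.

Which numbers belong to PBE0-D3(BJ)/def2-SVP, with the basis set of the geometry's own level? The saddle point stands at a 6.3 kcal/mol barrier in electronic energy above the separated molecules at PBE0-D3(BJ)/def2-SVP//B3LYP-D3(BJ)/def2-SVP in the gas phase. The two sides are separated by a reaction energy of -67.6 kcal/mol in electronic energy between the separate, relaxed molecules of the two sides at PBE0-D3(BJ)/def2-SVP//B3LYP-D3(BJ)/def2-SVP in the gas phase. From B3LYP-D3(BJ)/def2-SVP to PBE0-D3(BJ)/def2-SVP//B3LYP-D3(BJ)/def2-SVP the barrier, counted from the separated molecules, moves by 0.7 kcal/mol: the two values count as about the same; both barriers are in electronic energy in the gas phase.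

What do one functional and two basis sets give? Two levels answer this, and M06-2X/6-311+G(d,p) comes next. Its single point yields a 9.4 kcal/mol barrier in electronic energy above the separated molecules at M06-2X/6-311+G(d,p)//B3LYP-D3(BJ)/def2-SVP in the gas phase. The step then has a reaction energy of -60.4 kcal/mol in electronic energy between the separate, relaxed molecules of the two sides at M06-2X/6-311+G(d,p)//B3LYP-D3(BJ)/def2-SVP in the gas phase. From B3LYP-D3(BJ)/def2-SVP to M06-2X/6-311+G(d,p)//B3LYP-D3(BJ)/def2-SVP the barrier, counted from the separated molecules, rises by 2.4 kcal/mol; both barriers are in electronic energy in the gas phase.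

And with M06-2X/def2-TZVP? The two molecules now face an 11.4 kcal/mol barrier in electronic energy above the separated molecules at M06-2X/def2-TZVP//B3LYP-D3(BJ)/def2-SVP in the gas phase. The whole step comes out with a reaction energy of -57.5 kcal/mol in electronic energy between the separate, relaxed molecules of the two sides at M06-2X/def2-TZVP//B3LYP-D3(BJ)/def2-SVP in the gas phase. From B3LYP-D3(BJ)/def2-SVP to M06-2X/def2-TZVP//B3LYP-D3(BJ)/def2-SVP the barrier, counted from the separated molecules, rises by 4.4 kcal/mol; both barriers are in electronic energy in the gas phase.

One level remains: what does ωB97X-D/6-311+G(d,p) give? The saddle point stands at a 10.2 kcal/mol barrier in electronic energy above the separated molecules at ωB97X-D/6-311+G(d,p)//B3LYP-D3(BJ)/def2-SVP in the gas phase. For the step as a whole there is a reaction energy of -63.0 kcal/mol in electronic energy between the separate, relaxed molecules of the two sides at ωB97X-D/6-311+G(d,p)//B3LYP-D3(BJ)/def2-SVP in the gas phase. From B3LYP-D3(BJ)/def2-SVP to ωB97X-D/6-311+G(d,p)//B3LYP-D3(BJ)/def2-SVP the barrier, counted from the separated molecules, rises by 3.2 kcal/mol; both barriers are in electronic energy in the gas phase.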